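Let us put the reaction on the board, `CC(C)[N+:5](C)([O-:9])[C:2](C)(C)C>>CC(C)[N:5](C)[O:9][C:2](C)(C)C`, and begin where the forecaster begins. The forecaster reasoned that a tertiary carbon would shift from a positively charged nitrogen to a negatively charged oxygen next to it. The forecaster pictured the formal charges vanishing in the product.

What we can read off the drawing ourselves is plain. In the reactant `CC(C)[N+:5](C)([O-:9])[C:2](C)(C)C`, N5 carries four carbon groups' worth of bonding less one: an isopropyl group, a methyl group, the tert-butyl carbon C2, and the oxide O9. In the product `CC(C)[N:5](C)[O:9][C:2](C)(C)C`, C2 is bonded to O9, and N5 keeps its isopropyl group, its methyl group and O9. Two bonds change. C2-O9 forms. C2-N5 breaks. N5 and O9 are bonded on both sides, so the three reacting atoms make a ring of three at the saddle point.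

Now the forecaster's picture of that saddle point. The forecaster expected C2 to sit between the two heteroatoms with both distances long. It reasoned that a tertiary carbon could give up much of its bonding to nitrogen before the bond to oxygen is well made, because three methyl groups would stabilise a flattening carbon. The forecaster thought that the forming contact should be somewhat the shorter of the two, since the carbon-oxygen bond of the product would itself be the shorter kind. The forecaster judged that the breaking would run somewhat ahead of the making, but it pictured a geometry roughly symmetric between nitrogen and oxygen, and it concluded that the transition state would be central. On the barrier, the forecaster argued that breaking a carbon-nitrogen bond in a tight three-membered arrangement would be costly, since the compensation from oxygen should be weak.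

We turn to the calculation, geometry before energy. The saddle point shows 2.13 Å for C2-O9 and 2.08 Å for C2-N5 at the transition state. A word on what we mean by bonding and charge: the bond orders are of Wiberg's kind, in the IAO basis and the charges are IAO charges, at B3LYP-D3(BJ)/def2-SVP on the data set's geometries. The calculation gives C2-O9 with a bond order of 0.27 at the transition state and C2-N5 with a bond order of 0.35. On how far each has come: C2-O9 has made 24% of its change in bond order, and C2-N5 has made 59% of its change in bond order. On the pair: the two forming and breaking bonds have made 42% of their change in bond order on average. The charges on the three ring atoms come out as 0.30 e on C2, -0.01 e on N5 and -0.66 e on O9.

Next we ask how high this picture stands, and for that we need a convention: the level is B3LYP-D3/TZVP in the gas phase and the energies are given in electronic energy, unless something else is named; a barrier is counted from the reactant as the data set optimised it on its own. The RGD1 data set reports no path followed from this saddle point at a DFT level; it assigned the saddle point to this reaction with a trained classifier; the energies, at B3LYP-D3/TZVP, are the set's own, and the bond orders and charges are ours, at B3LYP-D3(BJ)/def2-SVP on the set's geometries. With that said, the calculation gives a barrier in electronic energy at B3LYP-D3/TZVP in the gas phase (above the reactant as the data set optimised it on its own) that comes to 49.9 kcal/mol. Between the two sides it gives a reaction energy of -21.8 kcal/mol in electronic energy at B3LYP-D3/TZVP in the gas phase (between the molecules of the two sides, each as the data set optimised it on its own). For the way back it gives a reverse barrier of 71.7 kcal/mol in electronic energy at B3LYP-D3/TZVP in the gas phase (above the product as the data set optimised it on its own).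

Now we go through the board item by item. On the forming bond: the blind forecast of 2.05 Å for C2-O9 at the transition state came out 0.08 Å too short, which counts as a hit. On the breaking bond: the forecast of 2.15 Å for C2-N5 came out 0.07 Å too long, which counts as a hit. On the place of the saddle point between the two sides: the blind forecast that the transition state would be central holds: this is a central transition state. On the height: the blind forecast of 32.0 kcal/mol for the barrier in electronic energy at B3LYP-D3/TZVP in the gas phase (above the reactant as the data set optimised it on its own) came out 17.9 kcal/mol too low.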